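The bonds that have to be made and broken in `CC[n:5]1[n:9][c:2](-c2ccc(C(=O)OC)cc2)[o:7][c:3]1=O>>CC[N-:5][N+:9]#[C:2]c1ccc(C(=O)OC)cc1.O=[C:3]=[O:7]` are two, and both break: C2-O7 and N5-C3. As drawn, from left to right, this step is a loss of carbon dioxide from a 1,3,4-oxadiazol-2(3H)-one to a nitrile imine. The reactant is one five-membered ring with a substituent on each of three of its atoms, and the ring runs N5, N9, C2, O7, C3 and back to N5. N5 carries an ethyl group and is bonded to N9 on one side and to C3 on the other. C3 is a carbonyl carbon: it bears an exocyclic oxygen atom by a double bond and stands between N5 and O7. C2 stands between N9 and O7, is joined to N9 by a double bond as drawn, and carries a benzene ring whose para position bears a methyl ester group. N9 bears no substituent, and all ring atoms are formally uncharged. C2-O7 and N5-C3 lie on either side of the C3-O7 link, and their loss cuts the ring into two fragments. One fragment is carbon dioxide, in which C3-O7 rises to a double bond and C3 bears two double bonds to oxygen. The other is an open chain in which C2-N9 rises to a triple bond, C2 bears the benzene ring and that triple bond, N9 carries a formal positive charge, and N5, with its ethyl group and N9 as its two bonded neighbours, carries a formal negative charge. In this class one molecule passes through the saddle point; its barriers here are measured from the reactant at its lowest located minimum, at B3LYP-D3(BJ)/def2-SVP, on that level's own geometries and harmonic frequencies, the gas ideal at 1 atm, 298.15 K. A free energy of activation holds more than the electronic barrier: the changes in zero-point energy and thermal enthalpy, and the entropy change times minus the temperature. -4.7 kcal/mol: that is the correction of this step, whose barrier is 55.0 kcal/mol in electronic energy and 50.3 kcal/mol in free energy. Four in five of 92 counted steps of the class show a correction from -5.7 kcal/mol to -4.2 kcal/mol, median -5.0 kcal/mol; this step's correction lies inside that range. The rule to carry over: electronic barrier less 5.0 kcal/mol gives the barrier in free energy, within 0.8 kcal/mol for at least four in five counted steps. The rule's answer for this step is 50.0 kcal/mol, the calculated barrier 50.3 kcal/mol; they part by 0.3 kcal/mol: inside the margin.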